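Start with the groups at the reacting atoms, as you see them in `C[O:4][C:8][CH2:6]c1ccco1>>C[O:4]/[CH:8]=[CH:6]\c1ccco1`: a methoxy group sits on C8 through its oxygen, O4, and a furan ring sits on the neighbouring carbon, C6. The step drawn here, read from left to right, is a 1,2-shift of hydrogen in a singlet carbene.

What, then, is the molecule on the left? Look at C8 and count its neighbours: you find two, O4 and C6, and you find no hydrogen on it. That is the carbene centre of `C[O:4][C:8][CH2:6]c1ccco1`. C6 is a methylene carbon that stands between C8 and the ring, and it bears two hydrogens: H6, which moves, and a second one, which stays. The furan is a five-membered ring of four carbons and one oxygen, and C6 is joined to a ring carbon that lies next to the ring oxygen. The methyl group stands on O4.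

Which bonds change? You can read two of them directly from the hydrogen counts on the labelled carbons: the H6-C6 bond breaks and the H6-C8 bond forms. Where does that leave the carbon skeleton? C6-C8 rises to a double bond. The product, `C[O:4]/[CH:8]=[CH:6]\c1ccco1`, is a methyl enol ether: C8 now bears the former H6 and the methoxy group, and C6 bears the furan ring and its one remaining hydrogen. As drawn, the methoxy group and the furan ring stand on the same side of the new double bond.

The geometries come from B3LYP-D3(BJ)/def2-SVP; the barriers, electronic energies in the gas phase, count from the reactant at its lowest located minimum. This step's barrier is 16.6 kcal/mol at B3LYP-D3(BJ)/def2-SVP and 18.9 kcal/mol at ωB97M-V/def2-TZVP: it moves by +2.3 kcal/mol. Eight of ten of the 117 steps of its class computed alike show a move between -0.7 kcal/mol and +2.2 kcal/mol, with a median of +0.8 kcal/mol: this step lies over the upper end of that span. Add the class's median to a barrier at B3LYP-D3(BJ)/def2-SVP: in eight of ten or more of these steps the sum lay within 1.5 kcal/mol of the barrier at ωB97M-V/def2-TZVP; on a next step of the class allow for as much. This step's own sum, 17.4 kcal/mol, misses its barrier at ωB97M-V/def2-TZVP by 1.5 kcal/mol: within the allowance; the allowance is the longer of the span's two sides, so a step beyond the span's nearer end can still lie within the allowance; taken as it is, the barrier at B3LYP-D3(BJ)/def2-SVP misses that at ωB97M-V/def2-TZVP by 2.3 kcal/mol; this step is one of the 117 steps counted.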